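Student: What changes at the atoms of this ring closure, and how high is its barrier?

Tutor: Start with the groups in the drawing, `CC1(c2cccnc2)C[C:9](=[O+:3][O-:5])C1>>CC1(c2cccnc2)C[C:9]2(C1)[O:3][O:5]2`. C9 is a member of a four-membered carbon ring and has a methylene group on either side, and the ring carbon opposite C9 carries a methyl group and a pyridine ring. The step drawn here, read from left to right, is a closure of a carbonyl oxide to a dioxirane.

In the reactant, C9 bears no hydrogen and is doubly bonded to O3. O3 has the formal positive charge and a single bond to O5, the terminal oxygen, which has the formal negative charge. One bond forms in this step: C9-O5, between the carbon and that terminal oxygen. In the same step, C9-O3 drops to a single bond. What is new in the product is a three-membered ring of C9, O3 and O5, joined to the four-membered ring at C9 alone, as a spiro centre. C9 now bears two oxygens, and O3 and O5 carry no formal charge.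

Measured from the reactant at its lowest located minimum, the two barriers share one level, B3LYP-D3(BJ)/def2-SVP in the gas phase, which also gave geometries and harmonic frequencies; in this class one molecule passes through the saddle point. No vibration is ever at rest; what all of them keep at absolute zero is the zero-point energy, and its change enters the barrier. This step's barrier is 20.5 kcal/mol in electronic energy and 19.5 kcal/mol with zero-point energy: a correction of -1.0 kcal/mol. Four in five of 32 counted steps of the class show a correction from -1.4 kcal/mol to -0.7 kcal/mol, median -0.9 kcal/mol; this step's correction lies inside that range. Once 0.9 kcal/mol was taken off, the electronic barrier came within the margin, 0.5 kcal/mol, of the barrier with zero-point energy in at least four of five counted steps; estimate a further step likewise. For this step the median correction gives 19.6 kcal/mol, the computed barrier 19.5 kcal/mol: a gap of 0.1 kcal/mol, inside the margin.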